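The bonds to be made and broken carry their labels in this step: `CC1=N[CH2:6][CH2:7][O:8]1>>C/C(=N/[CH3:6])[O+:8]=[CH-:7]`. What is called its class here: steps of two public data sets, computed anew, whose bonds form, break and change in order between the same elements and in the same pattern as this one's.

One bond has to be made, C6-H7, and two have to be broken, C7-H7 and C6-C7. The starting material, `CC1=N[CH2:6][CH2:7][O:8]1`, is an oxazoline: a neutral five-membered ring of three carbons, one nitrogen and one oxygen. Going round the ring from the oxygen, O8 is bonded to C7, C7 to C6, and C6 to the nitrogen. The nitrogen is joined by a double bond to the carbon that carries the methyl group, and that carbon is bonded back to O8. C6 and C7 are the two ring methylene carbons. Each bears two hydrogens, and H7 is one of the pair on C7. Beyond these hydrogens, C6 bears the nitrogen and C7 bears O8. The methyl group, the carbon that carries it and the nitrogen are not among the named atoms, and the carbon-nitrogen double bond is drawn on both sides.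

The job is a hydrogen shift from one ring carbon to its neighbour, with the bond between those two neighbours cut. At the saddle point three of the four named atoms form a ring, and a bond that changes lies outside it.

The product, `[CH-:7]=[O+:8]/C(C)=N\[CH3:6]`, is an open chain. C6 is now a methyl group on the nitrogen, C7-O8 rises to a double bond, C7 keeps one hydrogen and takes a formal negative charge, and O8 takes a formal positive charge.

The geometries come from B3LYP-D3(BJ)/def2-SVP; the barriers, electronic energies in the gas phase, count from the minimum at the reactant end of the path. Between B3LYP/def2-SVP and B3LYP-D3(BJ)/def2-SVP this step's barrier moves by -0.5 kcal/mol: from 85.7 kcal/mol to 85.2 kcal/mol. In its class, 223 steps computed alike, the same change comes to -0.3 kcal/mol in the median and to between -0.6 kcal/mol and +0.2 kcal/mol in eight of ten: this step lies inside that span. Between B3LYP/def2-SVP and B3LYP-D3(BJ)/def2-SVP the class's median move is small, -0.3 kcal/mol: on a next step of this class computed alike it is the allowance that counts: 0.5 kcal/mol around the barrier at B3LYP/def2-SVP with the median added, as in eight of ten or more of these steps. This step's own sum, 85.4 kcal/mol, misses its barrier at B3LYP-D3(BJ)/def2-SVP by 0.2 kcal/mol: within the allowance; with nothing added the two barriers lie 0.5 kcal/mol apart; this step is itself among the 223 steps counted.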